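`CCO/[CH:1]=[CH:3]\[O:7][CH2:5]/[CH:2]=[CH:8]/C>>CCO[C@@H:1]([C@H:8](C)[CH:2]=[CH2:5])[CH:3]=[O:7]`

`C/[CH:8]=[CH:2]/[CH2:5][O:7]/[CH:3]=[CH:1]\C1CC1>>C[C@H:8]([CH:2]=[CH2:5])[C@H:1](C1CC1)[CH:3]=[O:7]`

The two reactions shown share their class: either one, taken from left to right as drawn, is a Claisen-type [3,3]-sigmatropic rearrangement of an allyl vinyl or allyl aryl ether, sulfide or amine.

The single change: the ethoxy member has an ethoxy group on C1, joined through its oxygen, and the cyclopropyl member has a cyclopropyl group there, joined through a ring carbon. Left-hand side, both members: one open-chain ether. O7 links C3 of the alkene C1-C3 to C5, and C5 is bonded to C2 of the alkene C2-C8, with a methyl group on C8. Right-hand side, both members: one open-chain aldehyde, with C3 and O7 as its carbonyl, C3 bonded to C1, and a terminal alkene C2-C5 on C8, beside the methyl group. New on the right: the C1-C8 bond forms. Gone from the left: O7-C5 breaks. Also in the drawing: C3-O7 rises to a double bond, C5-C2 rises to a double bond, C1-C3 drops to a single bond, C2-C8 drops to a single bond. Note for later: the changed group sits directly on C1 on both sides, on an atom whose bonds change: on the left an alkene carbon, on the right the carbon that carries the new bond and the aldehyde carbon C3.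

Lower means further towards the negative; at 1.0 kcal/mol or less apart, two reaction energies are too close to call; the four reaction energies are computed at B3LYP-D3(BJ)/def2-SVP for the gas phase; both reaction energies are defined alike: the difference between the reactant and the product, each at its lowest located minimum, with the left-hand side subtracted; the four numbers rest on the structures optimised at B3LYP-D3(BJ)/def2-SVP, on which the harmonic frequencies are computed at the same level; free energy is meant at 298.15 K, with each molecule as an ideal gas at 1 atm.

In electronic energy, -14.5 kcal/mol is computed as the reaction energy of the ethoxy member, -13.4 kcal/mol as that of the cyclopropyl member, so that the ethoxy member lies 1.1 kcal/mol lower.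

In free energy the ethoxy member shows a reaction energy of -15.4 kcal/mol, the cyclopropyl member one of -12.4 kcal/mol, so that the ethoxy member lies 3.0 kcal/mol lower.

The difference, the cyclopropyl member's reaction energy less the ethoxy member's, is what a formal exchange would cost or give: the cyclopropyl member's reaction forwards together with the ethoxy member's backwards.

Between electronic energy and free energy the shifts in reaction energy are -0.9 kcal/mol for the ethoxy member, +1.0 kcal/mol for the cyclopropyl member; that takes the difference from +1.1 kcal/mol to +3.0 kcal/mol: a change of 1.9 kcal/mol.

For this class the count runs over 1,477 pairs, which draw on 1,515 reactions: a pair's difference changes by a median of 0.6 kcal/mol, against 0.7 kcal/mol for a reaction energy alone, both as sizes; in eight pairs out of ten the change is 1.2 kcal/mol or less; ranking is possible in electronic energy for 1,083 pairs: in free energy the ranking comes out the same in 939, opposite in none, too close to call in 144; this pair was itself counted.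

For a pair of the class that was not counted, the difference in electronic energy is kept as the estimate in free energy, with 1.2 kcal/mol either way covering eight cases out of ten; the lower member stays the lower in 939 of 1,083 pairs that can be ranked; for a single reaction energy the median shift is 0.7 kcal/mol, above the difference's 0.6 kcal/mol yet under two times that; whether the harmonic treatment is right in itself, these counts do not say.

This pair's own difference changes by 1.9 kcal/mol between the two settings, outside the rule's 1.2 kcal/mol; and the ethoxy member keeps the lower reaction energy from electronic energy to free energy.

How often such an estimate holds was counted on some computed cases of the class; for further cases it may hold less often.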